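`COC(OC)[N+:2]([BH3-:4])=[C:8](C)C`

Note to self, reading the drawing group by group: N2 carries a dimethoxymethyl group, whose central carbon has two methoxy groups and one hydrogen, and C8 carries two methyl groups. B4 has no carbon group at all, just hydrogens. There is no ring anywhere in the drawing. The reaction as drawn: `COC(OC)[N+:2]([BH3-:4])=[C:8](C)C>>COC(OC)[N:2]([BH2:4])[CH:8](C)C`.

The reactant is an adduct of borane and an imine. B4 is bound to N2 and has three hydrogens of its own, one of them H4. N2 is double-bonded to C8, so the nitrogen has three neighbours: B4, C8 and the dimethoxymethyl carbon. N2 has a formal positive charge and B4 a formal negative one. C8 has no hydrogen in the reactant; its neighbours are N2 and the two methyl carbons.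

H4 passes between two of the neighbours of N2 in one step: B4-H4 breaks, H4-C8 forms, and C8-N2 drops to a single bond. What is new in the product is the hydrogen on C8, which turns that carbon and its two methyl groups into an isopropyl group on N2. B4 now bears two hydrogens, and neither B4 nor N2 has a formal charge.

A card (the numbers of one class's reactions, counted together) of this reaction's class rests on 57 reactions that we have computed ourselves; each is, as drawn, a hydride shift from boron to carbon in the Lewis adduct of a borane and an imine; they all start from the adduct of borane, dimethylborane, or another borane with a hydrogen on boron, and the N-methylimine of cyclobutanone, an imine of formaldehyde, an imine of acetone, or an N-methyl ketimine with two identical carbon groups on the imine carbon, and have their barrier counted from that adduct, not from the free reactants. All energies here are electronic, at ωB97M-V/def2-TZVP//B3LYP-D3(BJ)/def2-SVP in the gas phase, and a barrier is measured from the minimum at the reactant end of the path. The card's barriers: median 25.1 kcal/mol; eight in ten from 20.9 kcal/mol to 28.8 kcal/mol. Estimating each member by the median of all the others gives a mean absolute error of 2.6 kcal/mol, and 49% of the members come out within two kcal/mol. The other members' median gives this reaction 25.1 kcal/mol. Computed for this reaction itself, the barrier is 17.4 kcal/mol. Of the card's barriers eight in ten fill a range, and this one lies under its lower end. The estimate stands 7.7 kcal/mol too high, which is larger than the 2.6 kcal/mol that the card errs by on the mean. At the saddle point, H4-C8 measures 1.88 Å to 1.99 Å in eight of ten of the card's reactions, 1.92 Å by the card's estimate and 1.95 Å in the calculation; B4-H4 measures 1.25 Å to 1.27 Å in eight of ten of the card's reactions, 1.26 Å by the card's estimate and 1.26 Å in the calculation.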